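A: Both paths start from a four-membered carbon ring with one double bond and a fluorophenyl group on one ring carbon. With labels, that is `Fc1cccc([C@H:9]2[CH:4]=[CH:8][CH2:7]2)c1` for the Z-alkene path and `Fc1cccc([C@@H:9]2[CH:4]=[CH:8][CH2:7]2)c1` for the E-alkene path.

B: What differs between those two drawings?

A: Only the handedness at C9, the ring carbon that bears the aryl group. The two drawings are mirror images, and either enantiomer can take either path. C9 is bonded to C4 and C7, C4 is double-bonded to C8, and C8 is bonded to C7.

B: And what has to happen to the bonds?

A: The same on both paths. C9-C7 breaks and the ring opens. C9-C4 rises to a double bond, C8-C7 rises to a double bond, and C4-C8 drops to a single bond. The open chain then runs C9, C4, C8, C7, with the aryl group on C9 and a methylene end at C7.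

B: So the list of changing bonds is shared. Where is the fork?

A: At the new double bond C9-C4, which has two possible geometries. One path is `Fc1cccc([C@H:9]2[CH:4]=[CH:8][CH2:7]2)c1>>Fc1cccc(/[CH:9]=[CH:4]\[CH:8]=[CH2:7])c1` and ends in `C=C/C=C\c1cccc(F)c1`. The other is `Fc1cccc([C@@H:9]2[CH:4]=[CH:8][CH2:7]2)c1>>Fc1cccc(/[CH:9]=[CH:4]/[CH:8]=[CH2:7])c1` and ends in `C=C/C=C/c1cccc(F)c1`. The paths go by the names of these alkenes, Z and E.

B: Then three questions are open. How far has the breaking bond come at each transition state? How high is each barrier? What reaction energy does each ring opening have?

A: Start with the ring bond that goes. Bond orders are Wiberg bond orders in the IAO basis, at B3LYP-D3(BJ)/def2-SVP. In the calculation, C9-C7 has made 46% of its change in bond order at the Z-alkene transition state.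

B: And on the other path?

A: There, C9-C7 has made 45% of its change in bond order at the E-alkene transition state.

B: Where does that put the two saddle points along their paths?

A: The transition state is central in both paths.

B: Now the heights.

A: The level is ωB97M-V/def2-TZVP//B3LYP-D3(BJ)/def2-SVP in the gas phase and the energies are given in electronic energy, unless something else is named; a barrier is counted from the reactant at its lowest located minimum. The calculation finds that going from the Z-alkene path to the E-alkene path lowers the barrier in electronic energy above the reactant at its lowest located minimum at ωB97M-V/def2-TZVP//B3LYP-D3(BJ)/def2-SVP in the gas phase by 8.1 kcal/mol, from 39.7 kcal/mol to 31.6 kcal/mol.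

B: What is the verdict between the two?

A: The E-alkene path is favoured over the Z-alkene path, of the paths computed.

B: Set the two saddle points side by side. How do they compare on the breaking bond?

A: The share of its change in bond order that C9-C7 has made at the Z-alkene transition state, 46%, and that at the E-alkene transition state, 45%, are about the same.

B: What about the two ends of the paths, the alkenes themselves?

A: For the two ring openings, the reaction energy in electronic energy between the separate, relaxed molecules of the two sides at ωB97M-V/def2-TZVP//B3LYP-D3(BJ)/def2-SVP in the gas phase on the E-alkene path, -11.6 kcal/mol, is lower than that on the Z-alkene path, -9.2 kcal/mol.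

B: One last look. How do the two barriers stand at the level of the geometries?

A: There, the barrier in electronic energy above the reactant at its lowest located minimum at B3LYP-D3(BJ)/def2-SVP in the gas phase on the Z-alkene path, 35.6 kcal/mol, is higher than that on the E-alkene path, 27.6 kcal/mol.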